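The moving part in each structure here is the bond from a carbonyl carbon to a ring nitrogen. The first structure is `[O:6]=[C:1]([N:2]1[CH2:3]c2[nH]nc(c2[CH2:4]1)NC(=O)c1ccc(cc1)C)[c:5]1ncccc1`, case A, and the second is `CCOC(=O)C1[C@H](c2ccc(OC[C:9](=[O:10])[N:8]3[CH2:11][C@H](C)CC[CH2:7]3)cc2)C(=C(NC=1C)C)C(OC)=O`, case B. The step, each time, is a turn about the carbon-nitrogen bond of a tertiary amide. At that bond the drawings share a pattern: the carbonyl carbon bears its oxygen, O6 or O10, and the nitrogen carries only carbon, with a ring methylene on each flank. Both energies and geometries rest on OrbMol v2 (a neural network potential). The surroundings differ. In case A, C1 bears a pyridine ring through C5, which lies beside the pyridine nitrogen, and N2 sits in a ring fused to a pyrazole. There C3 and C4 are both methylene carbons tied to that pyrazole, C3 on the side of its ring nitrogen with hydrogen and C4 on the side of the carbon bearing a benzoyl amide. In case B, C9 bears an open chain, a methylene leading through an ether oxygen to a benzene ring, and N8 sits in a piperidine ring. There a methyl-bearing carbon is bonded to C11, while C7 leads to a plain methylene. Further out lies a dihydropyridine ring with ethyl and methyl esters. Start and end of each path share one drawing, with every bond kept. In the first minimum C3 of case A stands on the side of O6, and in the second minimum C4 does. C1-N2 of case A is 1.35 Å in the first minimum, 1.42 Å at the saddle point and 1.35 Å in the second minimum. The group joined through C1-C5 of case A turns as well. Barriers start from the first minimum, in gas-phase electronic energy. The path requires a climb of 19.8 kcal/mol to the saddle point for case A. One starting conformer of each molecule was followed. End minus start of case A is 0.9 kcal/mol, too little to call one the lower. The potential aims to copy ωB97M-V with def2-TZVPD. In the first minimum C7 of case B stands on the side of O10, and in the second minimum C11 does. C9-N8 of case B is 1.36 Å in the first minimum, 1.44 Å in the transition structure and 1.36 Å in the second minimum. Its counterpart crosses a barrier of 14.1 kcal/mol for case B. Each molecule has one located transition state here, and others may exist. The end minus the start of case B is 0.8 kcal/mol, too little to call one the lower. Case B passes over a barrier 5.7 kcal/mol lower than that of case A. Between the drawings, the carbonyl substituent and the ring around the nitrogen both change. These are different molecules, so a gap in barrier need not come from the axis alone.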